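Begin at the reactant end of the path, before any bond has started to change. There you have the ether `COC(=O)c1ccc([C:4]([O:3][CH2:8][CH:2]=[CH2:6])=[CH2:7])cc1`. Walk to the other end of the path and you have the ketone `COC(=O)c1ccc([C:4](=[O:3])[CH2:7][CH2:6][CH:2]=[CH2:8])cc1`. The step drawn here, read from left to right, is a Claisen-type [3,3]-sigmatropic rearrangement of an allyl vinyl or allyl aryl ether, sulfide or amine.

What do you see in the reactant? Take the oxygen O3. It holds two carbons. On one side stands C4, which carries a double bond to the methylene end C7. On the other side stands the methylene C8, joined to C2, and C2 carries a double bond to the methylene end C6. So the chain of reacting atoms runs C7, C4, O3, C8, C2, C6, and its two ends, C7 and C6, are the carbons that meet.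

Which bonds change? C7-C6 forms, a new carbon-carbon bond between those two ends. O3-C8 breaks, and the oxygen parts from the allyl fragment. Four bonds change in order. C4-O3 rises to a double bond, the carbonyl of the product. C7-C4 drops to a single bond. C8-C2 rises to a double bond, and C2-C6 drops to a single bond.

Now check that against the product. C4 holds O3 as the ketone oxygen, C7 and C6 are two methylene groups in a row, and C2 and C8 make up the terminal alkene. C8 began as the carbon on oxygen and ends as the terminal methylene.

What does this step bear at its reacting atoms? In the reactant, C7, C8 and C6 each carry two hydrogens, and C2 carries one. C4 is the one reacting atom with a substituent of its own, an aryl ring, and it stays on that ring on both sides of the arrow. That benzene ring has six carbons. Opposite the point where C4 is attached, in the para position, stands a methyl ester group, which is drawn unchanged in the product.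

At the saddle point the six reacting atoms form a ring, and in the calculation its shape is a boat. How far have the bonds come there, and where does that place this step among its like?

How far a bond has come means the share that it has made of its change in Wiberg bond order between the path's two ends; energies are electronic, at B3LYP-D3(BJ)/def2-SVP, in the gas phase, counted from the minimum at the reactant end of the path. 27.7 kcal/mol is the barrier, -19.4 kcal/mol the reaction energy. At the saddle point C7-C6 measures 2.39 Å (bond order 0.30) and O3-C8 measures 1.93 Å (bond order 0.43). On the mean the two forming and breaking bonds have come 43% of their way at the saddle point; the 2,117 steps of its class computed alike show a median of 44%, eight of ten between 37% and 54%: this step lies inside that span. Up to a reaction energy of -16.3 kcal/mol, their median, these steps make up the more downhill half, with saddle points at a median of 41%; the other half at 46%: in this class the bonds have come less far at the saddle points of the more downhill steps; this step is of the more downhill half. Three classes, computed alike and ordered by their median reaction energies, each with that median and, behind it, the median of how far the bonds have come at its saddle points: a 1,3-dipolar cycloaddition of a nitrile ylide to an alkyne, 46 steps: -91.5 kcal/mol, 16%; this step's class, 2,117 steps: -16.3 kcal/mol, 44%; a 1,3-shift of a silyl group from nitrogen to oxygen, 46 steps: +9.2 kcal/mol, 51%. In this step's class the bonds have come within 10 points of the class's median in eight of ten or more of the steps: so much to allow for on a next step of the class; less far the more downhill that next step is.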